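Notes to self, groups straight off the drawing: `CC(=O)[N-:6][N+:8](C)=[CH2:2].FC(F)[C:9]#[CH:1]>>CC(=O)[N:6]1[N:8](C)[CH2:2][CH:1]=[C:9]1C(F)F`. In `[CH2:2]=[N+:8](C)[N-:6]C(C)=O`, N6 carries an acetyl group and a formal negative charge, N8 carries a methyl group and a formal positive charge, and C2 is a methylene end, double-bonded to N8. In `[CH:1]#[C:9]C(F)F`, C9 carries a difluoromethyl group, and C1 is the terminal alkyne carbon with its one hydrogen. As drawn, from left to right, this step is a 1,3-dipolar cycloaddition of an azomethine imine to an alkyne. Two bonds form: C2-C1 joins the methylene end to the terminal alkyne carbon, and N6-C9 joins the acetyl-bearing nitrogen to the carbon with the difluoromethyl group. C2-N8 drops to a single bond, and the triple bond C1-C9 becomes a double bond. New in `CC(=O)[N:6]1[C:9](C(F)F)=[CH:1][CH2:2][N:8]1C` is a five-membered ring, with no formal charge left on either nitrogen; C1 bears one hydrogen, and C9 bears the difluoromethyl group and N6. The geometries come from B3LYP-D3(BJ)/def2-SVP; the barriers, electronic energies in the gas phase, count from the separated molecules. -8.3 kcal/mol: by so much this step's barrier moves from B3LYP/def2-SVP, 12.2 kcal/mol, to B3LYP-D3(BJ)/def2-SVP, 3.9 kcal/mol. In its class the 392 steps computed alike have a median move of -8.6 kcal/mol; the middle eight tenths reach from -10.1 kcal/mol to -7.3 kcal/mol: this step lies inside that span. Take what B3LYP/def2-SVP gives for the barrier of a next step computed alike, add the class's median, and the result estimates the B3LYP-D3(BJ)/def2-SVP barrier within an allowance of 1.5 kcal/mol: it held in eight of ten or more of these steps. By themselves this step's two barriers differ by 8.3 kcal/mol; the sum with the median is 3.6 kcal/mol, 0.3 kcal/mol the distance left: within the allowance. This step does not belong to the 392 steps counted.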